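Start with the drawing, `[N-:3]=[N+:9]=[O:7].c1cncc([C:8]#[CH:2])c1>>c1cncc(-[c:8]2[o:7][n:9][n:3][cH:2]2)c1`: a pyridine ring sits on C8 of the alkyne and a hydrogen on C2, while O7 and N3 are the two ends of the other molecule, with N9 between them. As drawn, from left to right, this step is a 1,3-dipolar cycloaddition of nitrous oxide to an alkyne. Nitrous oxide is a chain of three atoms: N3 carries the formal minus charge, N9 the formal plus charge and O7 no charge, and N9 has a drawn double bond to each end. The partner is a terminal alkyne, C8-C2 drawn as a triple bond, and its pyridine ring is attached through the ring carbon one atom removed from the ring nitrogen. Two bonds form: O7-C8 joins the oxygen end to the pyridine-bearing carbon, and N3-C2 joins the nitrogen end to the hydrogen-bearing carbon. New in the product is the ring these two bonds close, with no formal charges drawn; C8 now bears O7 and the pyridine ring, C2 bears N3 and its hydrogen. The two barriers told here count from the separated molecules; in this class two molecules meet at the saddle point; all at B3LYP-D3(BJ)/def2-SVP in the gas phase, the geometries and harmonic frequencies too. The zero-point energy is the vibrational energy left at absolute zero; the saddle point's share less the starting point's is added to the electronic barrier. This step's barrier is 23.1 kcal/mol in electronic energy and 23.6 kcal/mol with zero-point energy: a correction of +0.5 kcal/mol. 119 of this class's steps give a median correction of +0.6 kcal/mol; their middle four fifths span +0.5 kcal/mol to +0.7 kcal/mol; the step told here lies at the lower end of that range. Add 0.6 kcal/mol to a further step's electronic barrier to estimate its barrier with zero-point energy; of the class's counted steps at least four in five lay within the margin, 0.1 kcal/mol. Here: 23.7 kcal/mol by the sum, 23.6 kcal/mol by the calculation: 0.1 kcal/mol apart, inside the margin.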